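`CC[C:7]#[N+:1][CH2-:6].C/[CH:8]=[CH:9]/C=O`

An ethyl group sits on C7 of `CC[C:7]#[N+:1][CH2-:6]`, and that carbon carries no hydrogen. C7 is joined by a triple bond to N1, which bears a formal plus charge, and N1 is joined to the methylene end C6, which bears a formal minus charge. In `C/[CH:8]=[CH:9]/C=O` a methyl group sits on C8 and a formyl group sits on C9. Each of these two alkene carbons also carries one hydrogen, and the double bond between them is drawn trans. The product as drawn is `CC[C:7]1=[N:1][CH2:6][C@H:8](C)[C@H:9]1C=O`. The step drawn here, read from left to right, is a 1,3-dipolar cycloaddition of a nitrile ylide to an alkene.

Lay the two partners side by side and the labels give the connections. The ethyl-bearing carbon C7 ends up on the formyl-bearing carbon C9, so C7-C9 forms. The methylene end C6 ends up on the methyl-bearing carbon C8, so C6-C8 forms. That makes two new carbon-carbon bonds, one at each alkene carbon, and C9-C8 drops to a single bond. N1 stays between C6 and C7.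

Going round the ring of the product from N1, one meets C6, C8, C9 and C7, and then N1 again, so the ring is five-membered. It holds one carbon-nitrogen double bond, where the ylide was drawn with a triple bond, and the formal charges of the ylide are gone from the drawing. The three groups now stand on neighbouring ring carbons: the ethyl group on C7, the formyl group on C9 and the methyl group on C8. C9 therefore lies between the carbon with the ethyl group and the carbon with the methyl group. C8 and C9 are drawn as stereocentres, each with its one hydrogen, and C6 is still a methylene group, now a member of the ring. Every atom of both partners is found again in the product, and the ethyl, methyl and formyl groups are drawn the same on both sides of the arrow. In the transition state the formyl group is turned s-trans to the reacting C9-C8 double bond.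

At B3LYP-D3(BJ)/def2-SVP in the gas phase: electronic energies, counted from the complex of the two partners; a bond's progress is the share made of its change in Wiberg bond order between the path's two ends. The barrier comes to 5.0 kcal/mol, the reaction energy to -59.1 kcal/mol. At the saddle point C7-C9 measures 2.56 Å (bond order 0.13) and C6-C8 measures 2.49 Å (bond order 0.24). 19%: so far, on the mean, the two forming bonds have come at the saddle point; over 166 steps of the class, computed alike, the median is 23%, and the middle eight tenths run from 17% to 27%: this step lies inside that span. Cut in two at their median reaction energy, -61.9 kcal/mol, these steps part so: the more downhill half has its saddle points at a median of 22%, the other half at 24%: in this class the bonds have come less far at the saddle points of the more downhill steps; this step is of the less downhill half. Its class beside two others computed alike, in the order of their median reaction energies; each gives that median and the median of how far the bonds have come at the saddle points: this step's class, 166 steps: -61.9 kcal/mol, 23%; a transfer of two hydrogens from an amine borane to a carbonyl group, 97 steps: -15.3 kcal/mol, 38%; a loss of carbon monoxide from a furan-2,3-dione to an alpha-oxoketene, 158 steps: +18.8 kcal/mol, 69%. In this step's class the bonds have come within 6 points of the class's median in eight of ten or more of the steps: so much to allow for on a next step of the class; less far the more downhill that next step is. On the same geometries the more reliable ωB97M-V/def2-TZVP gives this step a reaction energy of -68.4 kcal/mol. At ωB97M-V/def2-TZVP the median reaction energy for this step's class would be about -70 kcal/mol in place of -61.9 kcal/mol.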